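How high is the barrier when one aromatic ring has to swing past its neighbour? I put that question to a pair of drawings. The first is case A, `c1(nc2[C@H](CC[CH2:9][c:6]2[c:3](-[c:1]2[n:7]([CH3:2])cc[cH:5]2)[c:4]1[C:10]#N)C)N`, and the second is case B, `[c:15]1(c(-c2ccc(cc2)CC)nc2n(-c3ccccc3)nc([c:18]2[c:11]1-[c:16]1[cH:17]ccc[c:12]1[CH3:13])[CH3:20])C#[N:14]`. In each the step is a rotation around the bond that joins two aromatic rings, through the flat form. Both drawings carry a pyridine ring, and in both the axis leaves that ring at the carbon opposite the ring nitrogen, C3 in the first and C11 in the second. The source of structures and energies is a neural network potential, OrbMol v2. The differences sit on the far side of each axis and in the ring fused to the pyridine. In case A the partner is a five-membered pyrrole ring, attached through C1, the carbon bonded to its nitrogen; in case B it is a six-membered benzene ring, attached through C16. The fused ring in case A is a saturated six-membered carbon ring, and the carbon bonded to C6 is a methylene carrying H9. The fused ring in case B is a five-membered pyrazole ring with a phenyl group on nitrogen, and the carbon bonded to C18 holds the methyl group with H20. Beyond C4 sits an amino group; beyond C15, an ethylphenyl group.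

Start with case A. Around C3-C1 of case A, C6 belongs to a fused ring, C4 bears a cyano group, N7 bears a methyl group and C5 bears a hydrogen. In the flat form of case A C6 lines up with C5, and C4 with N7. How far does the ring swing? In the first minimum the twist about C3-C1 of case A is about 60°, at the transition state 6°, in the second minimum about 70°. At the transition state the torsion angle C6-C3-C1-N7 of case A comes to 180°. Which contacts tighten on the way? At the transition state, where C6 of case A meets C5, H9···H5 is down to 1.84 Å. Where C4 of case A passes N7, the nearest approach is C10···H2 at 2.42 Å. Does the frame give way? The angle C3-C1-N7 of case A is 123° in the first minimum, 130° in the transition structure and 122° in the second minimum. C3-C1 of case A is 1.47 Å in the first minimum, 1.48 Å at the transition state and 1.48 Å in the second minimum. Now for the energy. Numbers mean gas-phase electronic energy, counted from the first minimum. Pushing the pyrrole ring through the plane takes a climb of 21.6 kcal/mol to the saddle point for case A. One starting conformer of each molecule was followed. And the two ends? End minus start of case A is 0.7 kcal/mol, too little to call one the lower. A word on the numbers before moving on. The potential was fitted to ωB97M-V with def2-TZVPD.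

Case B runs along the same lines, with a benzene ring doing the swinging. Of the four atoms beside the axis of case B, C15 bears a cyano group, C18 belongs to a fused ring, C17 bears a hydrogen and C12 bears a methyl group. Going through the plane brings C18 of case B past C17 and C15 past C12. What does the swing look like here? The twist of one ring against the other of case B reads 8° in the transition state, against about 80° in the first minimum and about 75° in the second minimum. The dihedral angle C18-C11-C16-C12 of case B is 178° at the saddle. What about the contacts? Where C18 of case B passes C17, H20···H17 closes to 2.08 Å in the transition structure. Where C15 of case B passes C12, the nearest approach is N14···H13 at 2.40 Å. And the frame? The angle C11-C16-C12 of case B goes from 121° in the first minimum to 129° at the saddle and to 121° in the second minimum. C11-C16 of case B is 1.49 Å in the first minimum, 1.50 Å at the saddle and 1.49 Å in the second minimum. The passage through the plane comes with a 30.9 kcal/mol barrier for case B. How do its ends compare? End minus start of case B is 0.1 kcal/mol, too little to call one the lower.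

Set the two side by side. From case A to case B the barrier goes up by 9.3 kcal/mol. Look back at the drawings: the partner ring, the fused ring and the outer groups all change from one to the other. These are different molecules, so a gap in barrier need not come from the axis alone. One last word on how far the search went. Each molecule has a single located saddle point here, and more may exist.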